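Two bonds have to be made in `CCC/[C:3](C)=[S+:1]/[O-:7].C[C:2]#[C:6]C(F)F>>CCC[C@@:3]1(C)[S:1][O:7][C:2](C)=[C:6]1C(F)F`, C3-C6 and O7-C2. The step drawn here, read from left to right, is a 1,3-dipolar cycloaddition of a sulfine (a thiocarbonyl oxide) to an alkyne. This sulfine has two forms, and this step starts from the one with the larger group on carbon across from the oxygen; its barrier and reaction energy count from that form alone. In the sulfine `CCC/[C:3](C)=[S+:1]/[O-:7]`, C3 carries a propyl group and a methyl group and is doubly bonded to S1; S1 bears a formal positive charge and is joined to O7, which bears a formal negative charge. In the alkyne `C[C:2]#[C:6]C(F)F`, C2 and C6 share the triple bond, with a methyl group on C2 and a difluoromethyl group on C6. The new bond C3-C6 joins the carbon end of the sulfine to the alkyne carbon with the difluoromethyl group, and the new bond O7-C2 joins the oxygen end to the alkyne carbon with the methyl group. C3-S1 drops to a single bond, and C6-C2 drops to a double bond. The product `CCC[C@@:3]1(C)[S:1][O:7][C:2](C)=[C:6]1C(F)F` is an uncharged five-membered ring of C3, S1, O7, C2 and C6, in which C3 is a stereocentre bearing the propyl group, the methyl group, S1 and C6. Electronic energies in the gas phase, barriers from the complex of the two partners; both levels on geometries from B3LYP-D3(BJ)/def2-SVP. This step's barrier reads 25.0 kcal/mol at B3LYP/def2-SVP and 21.5 kcal/mol at B3LYP-D3(BJ)/def2-SVP, a move by -3.5 kcal/mol. Its class, 50 steps computed alike, has a median of -2.9 kcal/mol for that change, with eight of ten from -4.0 kcal/mol to -1.4 kcal/mol: this step lies inside that span. For a next step of this class computed alike: add the class's median to the barrier at B3LYP/def2-SVP and allow for 1.5 kcal/mol: in eight of ten or more of these steps the sum lay that near the barrier at B3LYP-D3(BJ)/def2-SVP. If nothing is added, this step's barrier at B3LYP/def2-SVP is 3.5 kcal/mol off the one at B3LYP-D3(BJ)/def2-SVP; the class's median added gives a sum of 22.1 kcal/mol, 0.6 kcal/mol away: within the allowance. This step is itself among the 50 steps counted.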